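I start with what is drawn. The hydrogen member is `CC(O)(C[CH2:7]C)[CH:4]=[O:5]`, the methyl member is `CC(O)(C[CH:7](C)C)[CH:4]=[O:5]`. In each, an aldehyde carbon C4 with its oxygen O5 hangs on a carbon that bears a methyl group and a hydroxyl group. One methylene further along the chain comes C7, which carries H7. The step is `CC(O)(C[CH2:7]C)[CH:4]=[O:5]>>CC1(O)C[CH:7](C)[CH:4]1[OH:5]`. C7-C4 forms, O5-H7 forms, C7-H7 breaks. The product holds a cyclobutane ring and a new hydroxyl group. The reacting atoms form a ring of four atoms at the transition state.

What is changed? The group on C7. In one member it is a hydrogen, in the other a second methyl group. The change stands directly on an atom that gives up one bond and takes on another.

Now the expectation from the structures alone. The forecaster reasoned that C7 would be short of electrons at the transition state while H7 leaves. It thought that two methyl groups would stabilise such a carbon better than one. It argued that a tertiary bond to hydrogen should stretch more easily than a secondary one. The forecaster expected the paired methyl groups to push C7 and the aldehyde toward each other. It judged that the added group would cost something inside the small ring, but that this cost would be outweighed. The forecaster expected the methyl member to have the lower barrier.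

I need an energy scale: unless something else is named, an energy here is an electronic energy at ωB97M-V/def2-TZVP on geometries from B3LYP-D3(BJ)/def2-SVP in the gas phase, and a barrier is counted from the minimum at the reactant end of the path. The blind forecast that the methyl member would have the lower barrier holds: the barrier in electronic energy above the minimum at the reactant end of the path at ωB97M-V/def2-TZVP//B3LYP-D3(BJ)/def2-SVP in the gas phase for the hydrogen member, 83.2 kcal/mol, is higher than that for the methyl member, 81.6 kcal/mol. On the size of the gap, the blind forecast of 3.0 kcal/mol for the gap by which the methyl member would lie below the other, both barriers taken in electronic energy above the minimum at the reactant end of the path at ωB97M-V/def2-TZVP//B3LYP-D3(BJ)/def2-SVP in the gas phase, came out 1.4 kcal/mol too large, which counts as a hit. Member to member, the barrier in electronic energy above the minimum at the reactant end of the path at ωB97M-V/def2-TZVP//B3LYP-D3(BJ)/def2-SVP in the gas phase of the methyl member lies 1.6 kcal/mol below that of the hydrogen member.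

I turn to the saddle points. For the terms, bond orders are Wiberg bond orders in the IAO basis and charges are IAO charges, at B3LYP-D3(BJ)/def2-SVP. The changed group stands on C7. I ask about C7-H7 and its neighbours. At the transition state of the hydrogen member, C7-H7 is further along than C7-C4, and at the transition state of the hydrogen member, O5-H7 is less advanced than C7-H7. In the other member, C7-H7 is further along than C7-C4 at the transition state of the methyl member, and C7-H7 is further along than O5-H7 at the transition state of the methyl member. Side by side, the two members are about the same in the share of its change in bond order that C7-C4 has made, the share of its change in bond order that O5-H7 has made, the share of its change in bond order that C7-H7 has made, the charge on H7 and the charge on O5, all at the transition state. As for position along the path, the transition state is central in both members.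

Next the charge on the substituted carbon: the charge on C7 at the transition state of the hydrogen member, -0.20 e, is more negative than that at the transition state of the methyl member, -0.04 e. Where does the step end? In the calculation, the reaction energy in electronic energy between the minima at the two ends of the path at ωB97M-V/def2-TZVP//B3LYP-D3(BJ)/def2-SVP in the gas phase for the hydrogen member, 10.3 kcal/mol, is higher than that for the methyl member, 8.9 kcal/mol.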